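Start with what the drawings show. The small partner, `[CH:3]#[N+:4][NH-:6]`, is a chain of three heavy atoms: C3 carries one hydrogen and is drawn with a triple bond to N4, N4 bears the formal positive charge, and N6 at the other end bears one hydrogen and the formal negative charge. The other partner, `CC(=O)O[C:2]1=[CH:7]CCC1`, is a five-membered carbon ring with one double bond, C7-C2. The two ends of that double bond differ. C2 carries the oxygen of the acetate group and has no hydrogen. C7 has one hydrogen and a ring methylene group as its other neighbour.

The product, `CC(=O)O[C@]12CCC[C@H]1C=NN2`, says which atoms join. The whole change with its labels is `[CH:3]#[N+:4][NH-:6].CC(=O)O[C:2]1=[CH:7]CCC1>>CC(=O)O[C@:2]12CCC[C@H:7]1[CH:3]=[N:4][NH:6]2`. C3-C7 forms and N6-C2 forms. C7-C2 drops to a single bond, and it is shared by both rings of the product. C3-N4, drawn triple at the start, is drawn double at the end. C2 ends up bonded to the acetate oxygen, to N6 and to two carbons; C7 keeps its hydrogen. The reacting atoms C3, N4, N6, C2 and C7 make up a ring of five atoms at the transition state.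

That leaves several questions for somebody planning to use this chemistry. How high is the barrier? Where on the way from the pair to the bicycle does the top of the hill lie? Do the carbon-carbon bond at the hydrogen-bearing end of the alkene and the nitrogen-carbon bond at the acetate-bearing end close side by side, or one after the other?

Two conventions are needed for reading what comes next. On energies: unless something else is named, an energy here is an electronic energy at B3LYP-D3(BJ)/def2-SVP in the gas phase, and a barrier is counted from the complex of the two partners. On bonding: charges are IAO charges and bond orders are Wiberg bond orders in the IAO basis.

Now walk the path from the reactant end. The thing to watch is the pair of gaps that must close, one from C3 to C7 and one from N6 to C2, and the energy that goes with them. At the top, 24% into the stretch of the path in which the bonds change, the electronic energy at B3LYP-D3(BJ)/def2-SVP in the gas phase stands at 10.8 kcal/mol above the complex of the two partners; C3-C7 is 2.20 Å long (bond order 0.29), N6-C2 is 2.57 Å long (0.15). The height of the hill comes out as a 10.8 kcal/mol barrier in electronic energy above the complex of the two partners at B3LYP-D3(BJ)/def2-SVP in the gas phase. A single-point energy on the same geometries yields a 12.4 kcal/mol barrier in electronic energy above the complex of the two partners at ωB97M-V/def2-TZVP//B3LYP-D3(BJ)/def2-SVP in the gas phase.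

Beyond the top, keep looking at the same two contacts, and note on which side of the starting complex the energy now stands. Around the middle of the stretch, 51% into the stretch of the path in which the bonds change, the electronic energy at B3LYP-D3(BJ)/def2-SVP in the gas phase stands at 2.2 kcal/mol below the complex of the two partners; C3-C7 is 1.79 Å long (bond order 0.76), N6-C2 is 2.34 Å long (0.42).

What remains is the question of sequence between the two ends of the alkene. Followed over the whole course of the reaction, along the path N6-C2 lags behind C3-C7.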